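I read the groups off the drawing: `COC(=O)[c:2]1[n:1][n:11][cH:4][n:5][n:9]1.CCO[C:7]#[CH:6]>>CCO[C:7]1=[CH:6][C@@H:4]2[N:11]=[N:1][C@@:2]1(C(=O)OC)[N:9]=[N:5]2`. C2 carries the ester group. C4 carries a hydrogen. C7 carries the ethoxy group. C6 carries a hydrogen. The ring of `COC(=O)[c:2]1[n:1][n:11][cH:4][n:5][n:9]1` holds six atoms, four nitrogens and two carbons. Two bonds must form, C2-C7 and C4-C6. N9-N5 and N1-N11 are drawn double in the product.

The step drawn here, read from left to right, is a Diels-Alder reaction of an azine with an alkyne.

The forecaster mistakenly reasoned that the ester group would make C2 the electrophilic ring carbon, though a pi acceptor there makes the far carbon, C4, the more electrophilic one. It reasoned that the ethoxy group would push density onto C6. From its mistake about C2, it judged that C7 with C2 and C6 with C4 would be the poorer polar pairing, though this is the matched one. It expected the electron-rich alkyne and the activated ring to hold the barrier down. It also expected the bending of the linear alkyne to cost some distortion. The forecaster reasoned that two new sigma bonds should outweigh the lost alkyne pi bond and the lost ring character.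

Now the height of the climb. Here the level is ωB97M-V/def2-TZVP//B3LYP-D3(BJ)/def2-SVP in the gas phase, energies are told in electronic energy and a barrier is measured from the separated molecules, save where something else is named. The calculation gives an 11.9 kcal/mol barrier in electronic energy above the separated molecules at ωB97M-V/def2-TZVP//B3LYP-D3(BJ)/def2-SVP in the gas phase. The blind forecast of 17.0 kcal/mol for the barrier in electronic energy above the separated molecules at ωB97M-V/def2-TZVP//B3LYP-D3(BJ)/def2-SVP in the gas phase proved 5.1 kcal/mol too high.

I change the zero next. The saddle point now stands at a 20.0 kcal/mol barrier in electronic energy above the complex of the two partners at ωB97M-V/def2-TZVP//B3LYP-D3(BJ)/def2-SVP in the gas phase. Now the gap between the two zeros. Counted from the complex of the two partners the barrier in electronic energy at B3LYP-D3(BJ)/def2-SVP in the gas phase is 11.0 kcal/mol higher than counted from the separated molecules. Keep basis-set superposition in mind: with a double-zeta basis, partners that sit close use each other's basis functions, so the complex and the saddle point both come out a few kcal/mol too low relative to the separated molecules.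

Next I keep the structures and change the method. Keeping the structures of the saddle point and of the minima on both sides as B3LYP-D3(BJ)/def2-SVP gave them, the barrier in electronic energy above the separated molecules in the gas phase is 4.2 kcal/mol at B3LYP-D3(BJ)/def2-SVP, 12.4 kcal/mol at B3LYP/6-31G(d), 8.2 kcal/mol at B3LYP-D3(BJ)/def2-TZVP, 2.1 kcal/mol at PBE0-D3(BJ)/def2-SVP and 11.9 kcal/mol at ωB97M-V/def2-TZVP. I take the shifts one at a time. In electronic energy in the gas phase, the change from B3LYP-D3(BJ)/def2-SVP to B3LYP/6-31G(d)//B3LYP-D3(BJ)/def2-SVP raises the barrier, counted from the separated molecules, by 8.2 kcal/mol. In electronic energy in the gas phase, the change from B3LYP-D3(BJ)/def2-SVP to B3LYP-D3(BJ)/def2-TZVP//B3LYP-D3(BJ)/def2-SVP raises the barrier, counted from the separated molecules, by 4.0 kcal/mol. In electronic energy in the gas phase, the change from B3LYP-D3(BJ)/def2-SVP to PBE0-D3(BJ)/def2-SVP//B3LYP-D3(BJ)/def2-SVP lowers the barrier, counted from the separated molecules, by 2.1 kcal/mol.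

Now I go to where the step leads. I find a reaction energy of -35.5 kcal/mol in electronic energy between the minima at the two ends of the path at B3LYP-D3(BJ)/def2-SVP in the gas phase. I also find a reaction energy of -38.3 kcal/mol in electronic energy between the minima at the two ends of the path at ωB97M-V/def2-TZVP//B3LYP-D3(BJ)/def2-SVP in the gas phase. The last entry is a reaction energy of -50.3 kcal/mol in electronic energy between the separate, relaxed molecules of the two sides at ωB97M-V/def2-TZVP//B3LYP-D3(BJ)/def2-SVP in the gas phase. The blind forecast of -36.0 kcal/mol for the reaction energy in electronic energy between the separate, relaxed molecules of the two sides at ωB97M-V/def2-TZVP//B3LYP-D3(BJ)/def2-SVP in the gas phase proved 14.3 kcal/mol too high.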